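Start with the groups that sit on the reacting atoms, and read them off this drawing: `c1ccc([N+:4](=[CH2:3])[O-:2])cc1.N#C[C:1](C#N)=[CH2:9]>>N#C[C:1]1(C#N)[CH2:3][N:4](c2ccccc2)[O:2][CH2:9]1`. The step drawn here, read from left to right, is a 1,3-dipolar cycloaddition of a nitrone to an alkene. What does each molecule carry? The nitrone has a methylene carbon, C3, joined by a double bond to N4. N4 bears a phenyl ring and a positive formal charge, and it is also bonded to O2, which bears a negative formal charge. C3 carries two hydrogens and no other group. Now the alkene. Its double bond runs between C1 and C9. C1 bears two cyano groups, and C9 is a bare methylene end with two hydrogens. You can see the contrast at once: one alkene carbon carries both substituents, and the other carries none. Which atom of the nitrone meets which atom of the alkene? Read the labels in the product. C3 is bonded to C1, and O2 is bonded to C9. Two bonds form, then: C3-C1 and O2-C9. And what becomes of the two double bonds you started with? C3-N4 drops to a single bond, and C1-C9 drops to a single bond. What is new in the product? It is a ring of five atoms with nitrogen and oxygen side by side, the phenyl ring on N4, both cyano groups on C1, and N4 and O2 now neutral. On geometries from B3LYP-D3(BJ)/def2-SVP throughout: electronic energies in the gas phase, with barriers from the complex of the two partners. The two molecules first bind to a complex that lies 11.6 kcal/mol below them at B3LYP-D3(BJ)/def2-SVP; the saddle point lies above that complex and 5.6 kcal/mol below the separated molecules: hence the barriers here count from the complex. The depth of the complex is no sharp number here: in a double-zeta basis close partners borrow each other's basis functions, and that lowers both the complex and the transition state by a few kcal/mol against the separated molecules. From B3LYP-D3(BJ)/def2-SVP to ωB97M-V/def2-TZVP this step's barrier goes from 6.0 kcal/mol to 6.8 kcal/mol: by +0.8 kcal/mol. For that change the class's median is +2.8 kcal/mol over 386 steps computed alike; eight of ten lie between +1.4 kcal/mol and +4.1 kcal/mol; this step lies under the lower end of that span. The barrier at B3LYP-D3(BJ)/def2-SVP with the class's median added came within 1.4 kcal/mol of the barrier at ωB97M-V/def2-TZVP in eight of ten or more of these steps: allow for as much on a next step of the class. This step's own sum, 8.8 kcal/mol, misses its barrier at ωB97M-V/def2-TZVP by 2.0 kcal/mol: more than the allowance; with nothing added the two barriers lie 0.8 kcal/mol apart; this step is itself among the 386 steps counted.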